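The step as drawn is `COC(=O)[c:7]1[n:4][n:9][cH:5][n:11][n:10]1.C[Si](C)(C)[C:8]#[CH:6]>>COC(=O)[C@:7]12[N:4]=[N:9][C@H:5]([N:11]=[N:10]1)[C:8]([Si](C)(C)C)=[CH:6]2`. As drawn, from left to right, this step is a Diels-Alder reaction of an azine with an alkyne. On the azine, C7 carries the methyl ester group and C5 carries a hydrogen, and each of these two ring carbons is flanked by two nitrogen atoms. On the alkyne, C8 carries the trimethylsilyl group and C6 carries a hydrogen. The azine is a six-membered ring of four nitrogen atoms and two carbon atoms, with the two carbons opposite each other and the nitrogens in two adjacent pairs. The alkyne is a terminal one, with a triple bond between its two carbons. The product side holds one molecule, a bicyclic compound with three two-atom bridges between the bridgehead carbons C7 and C5: two nitrogen pairs and one carbon pair. C7-C6 forms between the ester-bearing ring carbon and the hydrogen-bearing alkyne carbon. C5-C8 forms between the hydrogen-bearing ring carbon and the silyl-bearing alkyne carbon. The drawing breaks no bond outright. Within the former azine ring, C7-N4, C7-N10, N9-C5 and N11-C5 drop to single bonds, while N4-N9 and N10-N11 rise to double bonds. C6-C8 drops from a triple bond to a double bond. The ester group stands on the bridgehead C7, and the silyl group stands on C8, the alkene carbon bonded to the bridgehead C5. Geometries, harmonic frequencies and energies are all computed at B3LYP-D3(BJ)/def2-SVP in the gas phase; throughout this class two molecules become one; for both reaction energies the reactant side's energy is taken off the product side's: a difference between the separate, relaxed molecules of the two sides. The correction of this step is +3.0 kcal/mol: its reaction energy is -41.2 kcal/mol in electronic energy and -38.2 kcal/mol with zero-point energy. The correction is a change in zero-point energy, the energy that every vibration keeps even at absolute zero: where two molecules join, part of their translation and rotation turns into new vibrations, which add to the product side's zero-point energy. Across all classes, over 30,156 computed steps in which two molecules become one (none larger than 28 non-hydrogen atoms), the correction has a median of +4.5 kcal/mol, and four in five lie between +3.4 kcal/mol and +5.6 kcal/mol; a step of an unknown class can go by the rule by the count of molecules: add 4.5 kcal/mol to its electronic reaction energy, with a margin of 1.1 kcal/mol. That margin comes from the classes counted, most of them cycloadditions, and holds less often outside them. For the 182 steps counted in this class alone the correction has a median of +3.5 kcal/mol and spans +3.0 kcal/mol to +3.9 kcal/mol in four cases of five; this step's own correction lies at the lower end of that range. To estimate the reaction energy with zero-point energy of a further step of this class, add 3.5 kcal/mol to its electronic reaction energy and allow a margin of 0.5 kcal/mol (how far that range reaches from its median: at least four in five of the counted steps stay within that margin); a margin here is on the correction alone, not on the reaction energy's own accuracy. For this step the estimate by the count of molecules is -36.7 kcal/mol, the computed value -38.2 kcal/mol: 1.5 kcal/mol away, outside the count's margin of 1.1 kcal/mol. The class's rule yields -41.2 kcal/mol plus 3.5 kcal/mol, that is -37.7 kcal/mol, and leaves 0.5 kcal/mol to the computed -38.2 kcal/mol: inside the class's margin of 0.5 kcal/mol; the nearer estimate is the class's.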